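Start with what you can read off the drawing: `C[C:1]1=[N+:2]([O-:8])CCC1.CC(=O)[C:3](C)=[CH2:6]>>CC(=O)[C@@:3]1(C)[O:8][N:2]2CCC[C@@:1]2(C)[CH2:6]1`. Which atoms react? On the ring, C1 and O8 do, with N2 standing between them. On the alkene, C6 and C3 do. What sits on them? C1 carries a methyl group, and O8 is bound to N2. C6 is a plain methylene end. C3 carries a methyl group and an acetyl group. Two bonds form, C1-C6 and O8-C3. C1-N2 drops to a single bond, and so does C6-C3.

Now make one change. The alkene `[CH2:6]=[C:3](C)C(C)=O` becomes `[CH2:6]=[C:3](C)C=O`, with a formyl group in place of the acetyl group, and the other molecule, `CC1=[N+]([O-])CCC1`, stays as it is. The changed group stands on C3 itself, an atom that gains a bond.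

What would you say from these structures alone? The forecaster reasoned that an aldehyde carbonyl should lower the alkene's empty orbital more than a ketone carbonyl. It argued that the extra methyl of the acetyl group would blunt that pull. It expected that same methyl to sit alongside the methyl on C3 and near the ring of the other molecule. The forecaster reasoned that this arrangement would add to the energy of the acetyl transition state. The forecaster expected the formyl member to have the lower barrier, and it guessed a figure for the gap.

Now the calculation: what follows is electronic energy at ωB97M-V/def2-TZVP on geometries from B3LYP-D3(BJ)/def2-SVP in the gas phase, with each barrier counted from the separated molecules, wherever nothing else is named. The blind forecast that the formyl member would have the lower barrier does not hold: the barrier in electronic energy above the separated molecules at ωB97M-V/def2-TZVP//B3LYP-D3(BJ)/def2-SVP in the gas phase for the formyl member, 9.4 kcal/mol, is higher than that for the acetyl member, 7.7 kcal/mol. On the size of the gap, the blind forecast of 2.2 kcal/mol for the gap by which the formyl member would lie below the other, both barriers taken in electronic energy above the separated molecules at ωB97M-V/def2-TZVP//B3LYP-D3(BJ)/def2-SVP in the gas phase, came out 3.9 kcal/mol too large. So how do the two members stand? The barrier in electronic energy above the separated molecules at ωB97M-V/def2-TZVP//B3LYP-D3(BJ)/def2-SVP in the gas phase of the acetyl member lies 1.7 kcal/mol below that of the formyl member.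

Now look at each transition state. The changed group stands on C3. The bond to ask about is O8-C3, and then C1-C6. By bond order is meant the Wiberg bond order in the IAO basis, at B3LYP-D3(BJ)/def2-SVP. Start with the acetyl member: at the transition state of the acetyl member, C1-C6 is further along than O8-C3. And the formyl member? At the transition state of the formyl member, O8-C3 is less advanced than C1-C6. Set the two side by side, and the two members are about the same in the mean share of their change in bond order that the two forming bonds have made, the share of its change in bond order that C1-C6 has made, the share of its change in bond order that O8-C3 has made and the synchronicity, all at the transition state. Where on the path do you find them? The transition state is early in both members.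

And where does the step end? The reaction energy in electronic energy between the separate, relaxed molecules of the two sides at ωB97M-V/def2-TZVP//B3LYP-D3(BJ)/def2-SVP in the gas phase for the formyl member, -27.3 kcal/mol, is higher than that for the acetyl member, -29.4 kcal/mol.

One last comparison, for you to set beside the first: the barrier in electronic energy above the separated molecules at B3LYP-D3(BJ)/def2-SVP in the gas phase for the formyl member, 2.4 kcal/mol, is higher than that for the acetyl member, 0.9 kcal/mol.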